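`C[SiH:8](C)[CH2:5][C:9](c1cc(F)cc(F)c1)=[O:1]>>C[SiH:8](C)[O:1][C:9](c1cc(F)cc(F)c1)=[CH2:5]`

`C[SiH:8](C)[CH2:5][CH:9]=[O:1]>>C[SiH:8](C)[O:1][CH:9]=[CH2:5]`

Read from left to right, both reactions drawn here are of one class: each is a 1,3-shift of a silyl group from carbon to oxygen.

The single change between the two structures is the group on C9: the 3,5-difluorophenyl member carries a benzene ring with two fluorine atoms there, and the hydrogen member carries a hydrogen atom. The rest of the drawing is the same in both. The starting molecule of the 3,5-difluorophenyl member is a ketone, and that of the hydrogen member is an aldehyde. In each, C9 is doubly bonded to O1 and singly bonded to the methylene carbon C5, and C5 carries Si8, a silicon atom with two methyl groups and one hydrogen. The Si8-O1 bond forms and the Si8-C5 bond breaks. In the same step, C5-C9 rises to a double bond and C9-O1 drops to a single bond. The changed group sits on C9, which keeps its three neighbours and stands next to both atoms that gain or lose a bond to silicon, C5 and O1. Each product is a silyl enol ether: C5 is a methylene end doubly bonded to C9, and O1 links C9 to Si8.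

The numbers compared are electronic energies at B3LYP-D3(BJ)/def2-SVP; gaps of 1.0 kcal/mol or less are left uncalled; either member's barrier starts from the reactant at its lowest located minimum; one set of geometries, from the gas phase, serves both media.

The 3,5-difluorophenyl member comes to a barrier of 33.1 kcal/mol in the gas phase, the hydrogen member to one of 35.0 kcal/mol: the 3,5-difluorophenyl member has the lower barrier, by 1.9 kcal/mol.

In a conductor-like polarizable continuum model of toluene, the 3,5-difluorophenyl member has a barrier of 33.7 kcal/mol and the hydrogen member one of 35.5 kcal/mol; the gap is 1.8 kcal/mol, and the lower barrier is the 3,5-difluorophenyl member's.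

The change from the gas phase to the conductor-like model of toluene moves the 3,5-difluorophenyl member's barrier by +0.6 kcal/mol and the hydrogen member's by +0.5 kcal/mol; the gap between the two, counted as the hydrogen member's barrier less the 3,5-difluorophenyl member's, changes from +1.9 kcal/mol to +1.8 kcal/mol, by 0.1 kcal/mol.

Over 150 counted pairs, made of 150 reactions of this class, by size, the median move is 0.4 kcal/mol for a barrier and 0.3 kcal/mol for a gap, and eight gaps of ten move by 0.6 kcal/mol or less; 98 of the pairs have a gap that is called in the gas phase: in the conductor-like model of toluene the order is kept in 92 of these, turned round in none and too close to call in 6; this pair is among those counted.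

As for a further pair of this class, the gap in the gas phase stands for the gap in the conductor-like model of toluene, give or take 0.6 kcal/mol in eight cases of ten; a single barrier moves further, though by less than twice as much: 0.4 kcal/mol in the median against 0.3 kcal/mol; how true the continuum model is lies outside these numbers.

For this pair the gap's move is 0.1 kcal/mol: within the 0.6 kcal/mol that covers eight cases of ten; the 3,5-difluorophenyl member has the lower barrier in the gas phase and in the conductor-like model of toluene alike: the order holds.

How often such an estimate holds was counted on some computed cases of the class; for further cases it may hold less often.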